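Question: which bonds does the step `[N-:7]=[N+:8]=[O:2].CC(C)(C)C[C:5]#[CH:4]>>CC(C)(C)C[c:5]1[o:2][n:8][n:7][cH:4]1` make and break among O2, N8, N7, C4 and C5, and what computed barrier does it carry?

As drawn, from left to right, this step is a 1,3-dipolar cycloaddition of nitrous oxide to an alkyne.

Two bonds form, O2-C5 and N7-C4, and no bond of the drawing breaks. Nitrous oxide, `[N-:7]=[N+:8]=[O:2]`, is a chain of three atoms: N7 at one end carries the formal negative charge, N8 in the middle carries the formal positive charge, O2 stands at the other end, and a double bond is drawn on each side of N8. The alkyne, `CC(C)(C)C[C:5]#[CH:4]`, has its triple bond between C4 and C5. C4 is the terminal carbon and bears one hydrogen; C5 bears a methylene group, which leads on to a tert-butyl group. The product, `CC(C)(C)C[c:5]1[o:2][n:8][n:7][cH:4]1`, has a five-membered ring that reads O2, N8, N7, C4, C5. Written with localised bonds, O2-N8 drops to a single bond and C5-C4 drops to a double bond. The formal charges on N7 and N8 are gone from this neutral ring.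

The level is B3LYP-D3(BJ)/def2-SVP throughout, and the kind of energy is electronic; no structure was relaxed in a solvent model: each such model acts on the gas-phase geometries as they are; barriers are heights above the separated molecules. From the gas phase to a conductor-like polarizable continuum model of toluene this step's barrier goes from 22.7 kcal/mol to 23.6 kcal/mol: a change of +0.9 kcal/mol. Taking the 99 counted steps of the class together, the barrier shifts by a median of +1.0 kcal/mol, in eight of ten steps by +0.8 kcal/mol to +1.3 kcal/mol; this step is one of the counted; it lies within that span. With a further step of the class in view, add 1.0 kcal/mol to the value in the gas phase, and the result estimates that step's barrier in the conductor-like model of toluene, in most cases within 0.3 kcal/mol (so far does the span reach from its median); that margin is on the change of medium alone. Taking this step as the case, 22.7 kcal/mol plus 1.0 kcal/mol is 23.7 kcal/mol; the calculation in the conductor-like model of toluene gives 23.6 kcal/mol; the two lie 0.1 kcal/mol apart, inside the margin; the barrier in the gas phase, left as it is, lies 0.9 kcal/mol from the value computed in the conductor-like model of toluene.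

How often such an estimate holds was counted on some computed cases of the class; for further cases it may hold less often.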